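Let us start with what sits where on the board: `CO[C:2]1=[CH:6]C[CH:9]=[CH:1]1.C1COC([CH:8]=[O:4])O1>>CO[C:2]1=[CH:1][C@@H:9]2C[C@H:6]1[O:4][C@H:8]2C1OCCO1`. The methoxy group stands on C2, and C2 is bonded to both C6 and C1. In the five-membered ring of the first molecule, a methylene carbon links C6 and C9. In the second molecule, the aldehyde carbon C8 is double-bonded to O4 and carries a five-membered ring holding two oxygens. Two bonds form, C9-C8 and C6-O4. C8-O4, C2-C6 and C9-C1 each drop to a single bond, and C1-C2 rises to a double bond.

As drawn, from left to right, this step is a hetero-Diels-Alder reaction of a diene with a heterodienophile.

Here is how the forecaster reasoned from the structures alone. The forecaster reasoned that the methoxy group should concentrate electron density on C6. The forecaster argued that C8 would then pair best with C6, and that joining O4 to C6 would cost some barrier. The forecaster judged that a carbonyl partner should be weaker than an alkene in a reaction without a catalyst. For the reaction energy, the forecaster reasoned that carbon-carbon and carbon-oxygen pi bonds would give way to sigma bonds in a bicyclic frame. The forecaster expected the oxygen-bridged adduct to be downhill, though less so than an all-carbon adduct would be.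

For the energies on our board, what follows is electronic energy at ωB97M-V/def2-TZVP on geometries from B3LYP-D3(BJ)/def2-SVP in the gas phase, with each barrier counted from the separated molecules, wherever nothing else is named. This step's numbers are for its exo transition state, which lies above the endo one. The climb to the saddle point comes out as an 18.2 kcal/mol barrier in electronic energy above the separated molecules at ωB97M-V/def2-TZVP//B3LYP-D3(BJ)/def2-SVP in the gas phase. The blind forecast of 28.0 kcal/mol for the barrier in electronic energy above the separated molecules at ωB97M-V/def2-TZVP//B3LYP-D3(BJ)/def2-SVP in the gas phase lies 9.8 kcal/mol over the calculated value.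

Now we take the kinds of energy, one after another. Next comes a 20.5 kcal/mol barrier in electronic energy with zero-point energy above the separated molecules at ωB97M-V/def2-TZVP//B3LYP-D3(BJ)/def2-SVP in the gas phase. The enthalpy of activation is the heat content of the saddle point minus that of the separated molecules, with zero-point and thermal vibrational energy included. On our board that entry is a 19.6 kcal/mol barrier in enthalpy above the separated molecules at ωB97M-V/def2-TZVP//B3LYP-D3(BJ)/def2-SVP in the gas phase. Free energy enters with a 34.2 kcal/mol barrier in free energy (harmonic, 1 atm) above the separated molecules at ωB97M-V/def2-TZVP//B3LYP-D3(BJ)/def2-SVP in the gas phase. Switching the treatment of the low modes gives a 34.7 kcal/mol barrier in free energy (low modes after Grimme, 1 atm) above the separated molecules at ωB97M-V/def2-TZVP//B3LYP-D3(BJ)/def2-SVP in the gas phase. Switching the standard state instead gives a 32.3 kcal/mol barrier in free energy (harmonic, 1 M) above the separated molecules at ωB97M-V/def2-TZVP//B3LYP-D3(BJ)/def2-SVP in the gas phase. With both switches made, we write a 32.8 kcal/mol barrier in free energy (low modes after Grimme, 1 M) above the separated molecules at ωB97M-V/def2-TZVP//B3LYP-D3(BJ)/def2-SVP in the gas phase.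

Let us keep the structures and change the functional and basis. Level after level on the same structures (the saddle point and the minima on both sides, from B3LYP-D3(BJ)/def2-SVP), the barrier in electronic energy above the separated molecules in the gas phase reads 12.3 kcal/mol at B3LYP-D3(BJ)/def2-SVP, 17.4 kcal/mol at M06-2X/6-311+G(d,p), 13.6 kcal/mol at PBE0-D3(BJ)/def2-TZVP, 15.4 kcal/mol at ωB97X-D/def2-SVP and 18.2 kcal/mol at ωB97M-V/def2-TZVP. We can go through these entries one at a time. With B3LYP-D3(BJ)/def2-SVP as the reference, M06-2X/6-311+G(d,p)//B3LYP-D3(BJ)/def2-SVP gives a barrier, counted from the separated molecules, that is 5.1 kcal/mol higher, in electronic energy in the gas phase. Next on our list, with B3LYP-D3(BJ)/def2-SVP as the reference, PBE0-D3(BJ)/def2-TZVP//B3LYP-D3(BJ)/def2-SVP gives a barrier, counted from the separated molecules, that is 1.3 kcal/mol higher, in electronic energy in the gas phase. And for the remaining entry, with B3LYP-D3(BJ)/def2-SVP as the reference, ωB97X-D/def2-SVP//B3LYP-D3(BJ)/def2-SVP gives a barrier, counted from the separated molecules, that is 3.1 kcal/mol higher, in electronic energy in the gas phase.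

Now we turn to where the step leads. The step delivers a reaction energy that comes to -16.3 kcal/mol in electronic energy between the separate, relaxed molecules of the two sides at ωB97M-V/def2-TZVP//B3LYP-D3(BJ)/def2-SVP in the gas phase. The blind forecast of -16.0 kcal/mol for the reaction energy in electronic energy between the separate, relaxed molecules of the two sides at ωB97M-V/def2-TZVP//B3LYP-D3(BJ)/def2-SVP in the gas phase lies 0.3 kcal/mol over the calculated value and counts as a hit. The path shows a reaction energy that comes to -6.1 kcal/mol in electronic energy between the minima at the two ends of the path at ωB97M-V/def2-TZVP//B3LYP-D3(BJ)/def2-SVP in the gas phase. We also note a reaction energy that comes to -2.9 kcal/mol in electronic energy between the minima at the two ends of the path at B3LYP-D3(BJ)/def2-SVP in the gas phase.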